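Notes to self on this cycloaddition, starting from the drawing. The nitrone `C[C:7]1=[N+:5]([O-:2])CCC1` is a five-membered ring made of C7, N5 and three methylene carbons. C7 is double-bonded to N5 and bears a methyl group. N5 has the formal plus charge and also carries O2, which has the formal minus charge. The partner is the alkyne `c1coc(C[C:8]#[CH:4])n1`. Its triple bond joins C4, the terminal carbon with one hydrogen, to C8, which carries a methylene group linked to an oxazole ring.

The two ends of the dipole, C7 and O2, have to meet the two alkyne carbons, and there are two ways to pair them. On the substituted carbon at oxygen path, drawn as `C[C:7]1=[N+:5]([O-:2])CCC1.c1coc(C[C:8]#[CH:4])n1>>C[C@:7]12CCC[N:5]1[O:2][C:8](Cc1ncco1)=[CH:4]2`, C7-C4 forms and O2-C8 forms. That gives `C[C@@:7]12[CH:4]=[C:8](Cc3ncco3)[O:2][N:5]1CCC2`, where O2 sits on the carbon with the oxazolylmethyl group and C4 keeps its hydrogen. On the substituted carbon at carbon path, drawn as `C[C:7]1=[N+:5]([O-:2])CCC1.c1coc(C[C:8]#[CH:4])n1>>C[C@@:7]12CCC[N:5]1[O:2][CH:4]=[C:8]2Cc1ncco1`, C7-C8 forms and O2-C4 forms. That gives `C[C@@:7]12CCC[N:5]1[O:2][CH:4]=[C:8]2Cc1ncco1`, where the oxazolylmethyl carbon sits next to C7. Either way a new five-membered ring closes onto the old one, C7-N5 drops to a single bond, and the triple bond between C4 and C8 ends as a double bond.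

The forecaster mistakenly reasoned that the dipole's highest occupied orbital should have its largest coefficient on C7, when in a nitrone that orbital is largest on the oxygen. It reasoned that the alkyne's lowest unoccupied orbital should have its largest coefficient on C4. The forecaster thought that this would pair C7 with C4 and O2 with C8. The forecaster judged that joining C7 to C8 would be difficult because both carbons carry substituents. It argued that the small O2 should tolerate C8 much better. The forecaster expected that the substituted carbon at oxygen path would have the lower barrier.

Here the level is ωB97M-V/def2-TZVP//B3LYP-D3(BJ)/def2-SVP in the gas phase, energies are told in electronic energy and a barrier is measured from the separated molecules, save where something else is named. The blind forecast that the substituted carbon at oxygen path would have the lower barrier does not hold: the barrier in electronic energy above the separated molecules at ωB97M-V/def2-TZVP//B3LYP-D3(BJ)/def2-SVP in the gas phase on the substituted carbon at oxygen path, 11.6 kcal/mol, and that on the substituted carbon at carbon path, 12.4 kcal/mol, are about the same.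

Now for what the two saddle points look like. In each, the reacting atoms form a ring of five atoms. The optimised structure on the first path has C7-C4 at 2.18 Å and O2-C8 at 2.10 Å at the transition state of the substituted carbon at oxygen path. By bond order is meant the Wiberg bond order in the IAO basis, at B3LYP-D3(BJ)/def2-SVP. C7-C4 has made 35% of its change in bond order at the transition state of the substituted carbon at oxygen path, and O2-C8 has made 29% of its change in bond order.

Turning to the other path, its optimised structure has C7-C8 at 2.27 Å and O2-C4 at 2.01 Å at the transition state of the substituted carbon at carbon path. C7-C8 has made 31% of its change in bond order, and O2-C4 has made 33% of its change in bond order. At the transition state of the substituted carbon at carbon path, O2-C4 and C7-C8 are about equally far along. The transition state is early in both paths.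

Setting the two saddle points against each other, the barrier in electronic energy above the separated molecules at ωB97M-V/def2-TZVP//B3LYP-D3(BJ)/def2-SVP in the gas phase of the substituted carbon at carbon path and that of the substituted carbon at oxygen path lie 0.8 kcal/mol apart, which counts as about the same. The substituted carbon at oxygen path and the substituted carbon at carbon path lie too close to name a winner.

For the two products, the reaction energy in electronic energy between the separate, relaxed molecules of the two sides at ωB97M-V/def2-TZVP//B3LYP-D3(BJ)/def2-SVP in the gas phase on the substituted carbon at oxygen path, -50.4 kcal/mol, is lower than that on the substituted carbon at carbon path, -48.8 kcal/mol.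

For the barriers at the level of the geometries, the barrier in electronic energy above the separated molecules at B3LYP-D3(BJ)/def2-SVP in the gas phase on the substituted carbon at carbon path, 7.3 kcal/mol, is higher than that on the substituted carbon at oxygen path, 6.2 kcal/mol.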